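Let us read the two molecules before any number. The diene `Cl/[CH:8]=[CH:5]/[CH:2]=[CH2:7]` carries a chlorine on C8, at one end of its four-carbon chain; the other end, C7, is a plain methylene end. The second molecule, `C[C:9]1=[CH:4]CCC1=O`, is a five-membered ring with a ketone in it. Its ring double bond is C4-C9. What sits on C9? A methyl group, and the carbonyl carbon is its direct neighbour. C4 bears a hydrogen and is joined to a ring methylene.

Now look at the product, `C[C@:9]12C(=O)CC[C@H:4]1[CH2:7][CH:2]=[CH:5][C@@H:8]2Cl`. Which bonds are new? C7-C4 forms and C8-C9 forms, two bonds in the same step. In the drawn structures C7-C2 drops to a single bond, C5-C8 drops to a single bond, and C4-C9 drops to a single bond, while C2-C5 rises to a double bond. You see that the chlorine-bearing carbon ends up joined to the carbon with the methyl group, and that a new six-membered ring is fused to the old five-membered one.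

At the saddle point the reacting atoms form a ring of six atoms, and the approach located is the exo one. The saddle point and the minima on both sides of it were optimised at B3LYP-D3(BJ)/def2-SVP; every other level below is a single point on those structures.

How high is the climb, and how far does its value depend on the level that you name with it? A convention comes before any value: energies are given in electronic energy at B3LYP-D3(BJ)/def2-SVP in the gas phase, unless something else is named, and a barrier is counted from the separated molecules. For this step the geometry's own level yields a barrier in electronic energy above the separated molecules at B3LYP-D3(BJ)/def2-SVP in the gas phase that comes to 14.8 kcal/mol. With it comes a reaction energy in electronic energy between the separate, relaxed molecules of the two sides at B3LYP-D3(BJ)/def2-SVP in the gas phase that comes to -36.3 kcal/mol.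

Take the levels by their names. What does the level without the D3(BJ) label return? The single points lead to a barrier in electronic energy above the separated molecules at B3LYP/def2-SVP//B3LYP-D3(BJ)/def2-SVP in the gas phase that comes to 27.7 kcal/mol. Set against the starting value, in electronic energy in the gas phase, the change from B3LYP-D3(BJ)/def2-SVP to B3LYP/def2-SVP//B3LYP-D3(BJ)/def2-SVP raises the barrier, counted from the separated molecules, by 12.8 kcal/mol.

Next, keep the label and exchange the basis set. You then read a barrier in electronic energy above the separated molecules at B3LYP-D3(BJ)/6-31G(d)//B3LYP-D3(BJ)/def2-SVP in the gas phase that comes to 15.5 kcal/mol. Here in electronic energy in the gas phase, the change from B3LYP-D3(BJ)/def2-SVP to B3LYP-D3(BJ)/6-31G(d)//B3LYP-D3(BJ)/def2-SVP moves the barrier, counted from the separated molecules, by 0.7 kcal/mol, which counts as about the same.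

Now the two remaining names. One of them puts out a barrier in electronic energy above the separated molecules at ωB97X-D/def2-SVP//B3LYP-D3(BJ)/def2-SVP in the gas phase that comes to 19.4 kcal/mol, and in electronic energy in the gas phase, the change from B3LYP-D3(BJ)/def2-SVP to ωB97X-D/def2-SVP//B3LYP-D3(BJ)/def2-SVP raises the barrier, counted from the separated molecules, by 4.6 kcal/mol. The other yields a barrier in electronic energy above the separated molecules at ωB97M-V/def2-TZVP//B3LYP-D3(BJ)/def2-SVP in the gas phase that comes to 22.3 kcal/mol. For this step in electronic energy in the gas phase, the change from B3LYP-D3(BJ)/def2-SVP to ωB97M-V/def2-TZVP//B3LYP-D3(BJ)/def2-SVP raises the barrier, counted from the separated molecules, by 7.4 kcal/mol.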